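Let us begin with what the forecaster could see, and what not. It had the two drawn structures, the list of bonds that change, the level and the medium. It had no number from any calculation. You are in the same position for the next few minutes, so look at the drawing with me: `N/C=[N+:5](/[O-:2])[CH2:9]O>>N/C=[N:5]/[O:2][CH2:9]O`.

What does the reactant show? In `N/C=[N+:5](/[O-:2])[CH2:9]O` the nitrogen N5 bears a formal positive charge and the oxygen O2 next to it a formal negative charge. The methylene carbon C9 is bonded to N5 and bears a hydroxyl group. What does the product show? In `N/C=[N:5]/[O:2][CH2:9]O` no formal charges are drawn, and C9 is bonded to O2. Between the two pictures C9-N5 breaks and C9-O2 forms. N5 and O2 are bonded to each other on both sides, so the three reacting atoms make a ring of three at the saddle point.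

How did the forecaster argue from there? The forecaster reasoned that a tetrahedral carbon bridging the short nitrogen-oxygen bond would have two long partial bonds. It reasoned that orbital overlap in such a triangle would be poor, so the barrier should be large. The forecaster thought that two features would soften it. The hydroxyl group on C9 was expected to donate into a developing electron deficiency at the migrating carbon. The amino group on the amidine carbon was expected to push electron density toward N5, so that the nitrogen would release C9 willingly. On position, the forecaster reasoned that the shift would be symmetric in character, so it expected a central transition state. It also expected the product to be the more stable side, and it reasoned that C9 would therefore sit a little closer to N5 than to O2.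

Now to the calculation, geometry before energy. What does the triangle look like? The calculation gives C9-N5 at 2.10 Å and C9-O2 at 2.10 Å at the transition state. For what comes next you need one definition: bond orders are Wiberg bond orders in the IAO basis and charges are IAO charges, at B3LYP-D3(BJ)/def2-SVP on the data set's geometries. The saddle point shows a C9-N5 bond order of 0.27 at the transition state and a C9-O2 bond order of 0.30. On how far each has come: C9-N5 has made 70% of its change in bond order, and C9-O2 has made 26% of its change in bond order. On the pair: the two forming and breaking bonds have made 48% of their change in bond order on average. And the charges on the three ring atoms? The calculation gives C9 with a charge of 0.17 e, N5 with a charge of -0.13 e and O2 with a charge of -0.58 e.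

How high is the saddle point? A word on convention comes before that: energies are given in electronic energy at B3LYP-D3/TZVP in the gas phase, unless something else is named, and a barrier is counted from the reactant as the data set optimised it on its own. The RGD1 data set gives the energies, at B3LYP-D3/TZVP; ours, on the set's geometries, are the bond orders and charges, at B3LYP-D3(BJ)/def2-SVP; the set assigned the saddle point to this reaction with a trained classifier, and it reports no path followed from it at a DFT level. The data set lists this step in the opposite direction: the side told here as the reactant is the one that it lists as the product, and the barrier told here is counted from the data set's own energies of the saddle point and of that side. For the climb the calculation gives a 56.9 kcal/mol barrier in electronic energy at B3LYP-D3/TZVP in the gas phase (above the reactant as the data set optimised it on its own). Between the two sides it gives a reaction energy of -12.5 kcal/mol in electronic energy at B3LYP-D3/TZVP in the gas phase (between the molecules of the two sides, each as the data set optimised it on its own). For the way back it gives a reverse barrier in electronic energy at B3LYP-D3/TZVP in the gas phase (above the product as the data set optimised it on its own) that comes to 69.4 kcal/mol.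

That leaves the verdicts, item by item. On the breaking bond: the blind forecast of 1.95 Å for C9-N5 at the transition state is 0.15 Å shorter than the calculated value and counts as a hit. On the forming bond: the forecast of 2.05 Å for C9-O2 is 0.05 Å shorter than the calculated value and counts as a hit. On the look of the saddle point: the blind forecast that the transition state would be central holds: the transition state is central. On the barrier: the blind forecast of 42.0 kcal/mol for the barrier in electronic energy at B3LYP-D3/TZVP in the gas phase (above the reactant as the data set optimised it on its own) lies 14.9 kcal/mol under the calculated value.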